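`CO[CH:6](OC)[C:5](=O)[N:8]=[N+:4]=[N-:2]`

Two methoxy groups and one hydrogen sit on C6, and C6 is bonded to the carbonyl carbon C5. C5 carries the carbonyl oxygen as well as the azide chain, with N8 bonded to C5, N4 in the middle and N2 at the end. The formal plus charge stands on N4 and the formal minus charge on N2. Written out with these labels, the reaction is `CO[CH:6](OC)[C:5](=O)[N:8]=[N+:4]=[N-:2]>>CO[CH:6](OC)[N:8]=[C:5]=O.[N:4]#[N:2]`. As drawn, from left to right, this step is a Curtius rearrangement.

What is the starting molecule? The reactant `CO[CH:6](OC)[C:5](=O)[N:8]=[N+:4]=[N-:2]` is an acyl azide whose carbonyl carbon C5 is joined to an acetal carbon, C6. It is the only reactant in the equation as drawn.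

What comes out of it? Two molecules appear: the isocyanate `CO[CH:6]([N:8]=[C:5]=O)OC` and dinitrogen, `[N:4]#[N:2]`. The isocyanate holds the chain C6, N8, C5 and the carbonyl oxygen. Dinitrogen is made of N4 and N2. Neither product carries a formal charge as drawn.

Which bonds form and which break? C6-N8 forms. C6-C5 breaks. N8-N4 breaks. That makes one bond formed and two broken, all in the same step.

Which bonds change their order? C5-N8 is drawn as a single bond in the azide and rises to a double bond in the isocyanate. N4-N2 is drawn as a double bond in the azide and becomes a triple bond in dinitrogen.

What stays where it is? The two methoxy groups and the hydrogen remain on C6, and the carbonyl oxygen remains on C5. In the isocyanate, C6 therefore bears the same two methoxy groups and the same hydrogen, with N8 in the place that C5 held in the azide. N8 has C5 and N4 as its neighbours in the reactant, and C5 and C6 in the product. C5 has three neighbours in the reactant and two in the product, N8 and the oxygen.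

One question remains for the three bonds C6-N8, C6-C5 and N8-N4: how far along the path from the azide to the two products does the saddle point lie?

How far a bond has come means the share that it has made of its change in Wiberg bond order between the path's two ends; energies are electronic, at B3LYP-D3(BJ)/def2-SVP, in the gas phase, counted from the minimum at the reactant end of the path. The barrier comes to 33.9 kcal/mol, the reaction energy to -53.2 kcal/mol. The saddle point in numbers: C6-N8 2.32 Å (bond order 0.08), C6-C5 1.69 Å (bond order 0.68) and N8-N4 1.69 Å (bond order 0.59). There the three forming and breaking bonds have come 31% of their way on the mean; in its class, 165 steps computed alike, the median is 35% and eight of ten lie between 33% and 36%: this step lies under the lower end of that span. Up to a reaction energy of -47.7 kcal/mol, their median, these steps make up the more downhill half, with saddle points at a median of 35%; the other half at 35%: in this class the two halves do not part clearly; this step is of the more downhill half. Over 87 classes computed alike the classes' saddle points lie at a median of 27% in the most downhill third of the classes, by their median reaction energies (-107.9 kcal/mol to -31.5 kcal/mol), of 39% in the middle third and of 51% in the third at the uphill end (-9.5 kcal/mol to +39.7 kcal/mol); this step's class, at -47.7 kcal/mol, stands in the first third; for related steps textbooks know this direction, the more downhill the earlier the saddle point, as the Hammond postulate. On the same geometries the more reliable ωB97M-V/def2-TZVP gives this step a reaction energy of -62.2 kcal/mol. On the same geometries ωB97M-V/def2-TZVP puts this step's barrier about 4 kcal/mol lower than B3LYP-D3(BJ)/def2-SVP does, which would make it about 30 kcal/mol. At ωB97M-V/def2-TZVP the median reaction energy for this step's class would be about -56 kcal/mol in place of -47.7 kcal/mol.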